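`COC(=O)[C:4](C#N)=[N+:7]=[N-:2].N#C[CH:6]=[CH2:5]`

Student: When the diazo compound meets acrylonitrile, what happens inside the ring that closes, and where on the way does the energy peak?

Let us begin with the ring of atoms in which the bonds change. It has five members: C4, N7 and N2 from the diazo compound `COC(=O)[C:4](C#N)=[N+:7]=[N-:2]`, and C5 and C6 from the alkene `N#C[CH:6]=[CH2:5]`. C4 carries the ester group and a cyano group and is joined to N7, which bears the formal positive charge; N2 is the terminal nitrogen with the formal negative charge. In the alkene, C5 is the methylene end and C6 carries the cyano group.

The product is `COC(=O)[C@@:4]1(C#N)[N:7]=[N:2][CH2:5][C@H:6]1C#N`. Reading it against the starting materials tells us what must happen. C4-C6 forms. N2-C5 forms. These are the two new bonds, and they close a five-membered ring. Within that ring C4-N7 drops to a single bond, and C6-C5 drops to a single bond. N7 and N2 stay joined and are drawn with a double bond on both sides of the arrow.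

That leaves several things open. How long are the two new bonds at different places on the way? Where does the transition state lie? Do the bonds change in one go or in separate phases? And how high is the barrier?

Two conventions are needed. On energies, barriers are counted from the complex of the two partners; unless something else is named they are given in electronic energy, in the gas phase, at B3LYP-D3(BJ)/def2-SVP. On bonding, the bond orders are of Wiberg's kind, in the IAO basis.

Now we walk the path from the reactant end. The thing to look at is the pair of contacts between the two molecules, carbon to carbon on one side and nitrogen to carbon on the other. In the calculation, at 5% of the stretch of the path in which the bonds change the electronic energy at B3LYP-D3(BJ)/def2-SVP in the gas phase is 9.3 kcal/mol above the complex of the two partners, with C4-C6 at 2.70 Å (bond order 0.05), N2-C5 at 2.46 Å (0.08).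

Next comes the question of the saddle point. As computed, the transition state lies at 48% of the stretch of the path in which the bonds change. In terms of bonding, judged by how far the bond changes have come, the transition state is central.

What do the two contacts look like at that place? The optimised path shows that at 48% of the stretch of the path in which the bonds change the electronic energy at B3LYP-D3(BJ)/def2-SVP in the gas phase is 22.2 kcal/mol above the complex of the two partners, with C4-C6 at 2.27 Å (bond order 0.33), N2-C5 at 1.98 Å (0.48).

You also asked, in effect, how the two new bonds progress. For the carbon-carbon contact, C4-C6 reaches half of its change at 60% of the stretch of the path in which the bonds change. For the nitrogen-carbon contact, N2-C5 reaches half of its change at 50% of that stretch. As for phases, along the path the bonds change in one stage.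

The height of the climb is then the energy at the saddle point. The path's own level yields a barrier in electronic energy above the complex of the two partners at B3LYP-D3(BJ)/def2-SVP in the gas phase that comes to 22.2 kcal/mol. A second treatment on the same geometry returns a barrier in electronic energy above the complex of the two partners at ωB97M-V/def2-TZVP//B3LYP-D3(BJ)/def2-SVP in the gas phase that comes to 25.5 kcal/mol.

Finally, look beyond the saddle point, toward the product, and again watch the same two contacts as the ring closes. On the product side, at 73% of the stretch of the path in which the bonds change the electronic energy at B3LYP-D3(BJ)/def2-SVP in the gas phase is 13.7 kcal/mol above the complex of the two partners, with C4-C6 at 2.03 Å (bond order 0.61), N2-C5 at 1.70 Å (0.81).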